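We have two bonds to deal with on the board, one to make and one to break: in `C/[C:2]([CH3:6])=[CH:5]/[CH:8]=[N:4]/c1ccoc1>>C[C:2](=[CH2:6])/[CH:5]=[CH:8]\[NH:4]c1ccoc1`, H6-N4 forms and H6-C6 breaks. Reading along the chain of the drawing, C6-C2 rises to a double bond, C8-N4 drops to a single bond, C5-C8 rises to a double bond and C2-C5 drops to a single bond. The step drawn here, read from left to right, is a [1,5] sigmatropic shift of hydrogen from a methyl group, cis to the imine carbon and facing the lone pair of nitrogen, to the nitrogen of a 1-azadiene, giving a dienamine.

We take the saddle point and the minima on both sides as optimised at B3LYP-D3(BJ)/def2-SVP, and each other level we look at is a single point on those structures. How high is the barrier for carrying H6 across to N4? What is the reaction energy? And how far do those two numbers differ from level to level?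

Here the level is B3LYP-D3(BJ)/def2-SVP in the gas phase, energies are told in electronic energy and a barrier is measured from the reactant at its lowest located minimum, save where something else is named. We start the column on the board with a barrier of 27.4 kcal/mol at B3LYP-D3(BJ)/def2-SVP in the gas phase, in electronic energy, above the reactant at its lowest located minimum. Beside it we write a reaction energy of 4.6 kcal/mol at B3LYP-D3(BJ)/def2-SVP in the gas phase, in electronic energy, between the reactant and the product, each at its lowest located minimum.

Now we turn to B3LYP-D3(BJ)/6-31G(d), which keeps the functional and swaps the basis set. This single point gives a barrier of 31.3 kcal/mol at B3LYP-D3(BJ)/6-31G(d)//B3LYP-D3(BJ)/def2-SVP in the gas phase, in electronic energy, above the reactant at its lowest located minimum. The two minima on these structures are separated by a reaction energy of 9.3 kcal/mol at B3LYP-D3(BJ)/6-31G(d)//B3LYP-D3(BJ)/def2-SVP in the gas phase, in electronic energy, between the reactant and the product, each at its lowest located minimum. With B3LYP-D3(BJ)/def2-SVP as the reference, B3LYP-D3(BJ)/6-31G(d)//B3LYP-D3(BJ)/def2-SVP gives a barrier, counted from the reactant at its lowest located minimum, that is 3.9 kcal/mol higher, in electronic energy in the gas phase.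

Next we keep that basis set and swap the functional, which brings us to M06-2X/6-31G(d). Here the board gets a barrier of 32.1 kcal/mol at M06-2X/6-31G(d)//B3LYP-D3(BJ)/def2-SVP in the gas phase, in electronic energy, above the reactant at its lowest located minimum. The second entry in this row is a reaction energy of 7.8 kcal/mol at M06-2X/6-31G(d)//B3LYP-D3(BJ)/def2-SVP in the gas phase, in electronic energy, between the reactant and the product, each at its lowest located minimum. With B3LYP-D3(BJ)/def2-SVP as the reference, M06-2X/6-31G(d)//B3LYP-D3(BJ)/def2-SVP gives a barrier, counted from the reactant at its lowest located minimum, that is 4.7 kcal/mol higher, in electronic energy in the gas phase.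

Then we swap the basis set again and arrive at M06-2X/def2-TZVP. This row opens with a barrier of 29.7 kcal/mol at M06-2X/def2-TZVP//B3LYP-D3(BJ)/def2-SVP in the gas phase, in electronic energy, above the reactant at its lowest located minimum. We add a reaction energy of 3.2 kcal/mol at M06-2X/def2-TZVP//B3LYP-D3(BJ)/def2-SVP in the gas phase, in electronic energy, between the reactant and the product, each at its lowest located minimum. With B3LYP-D3(BJ)/def2-SVP as the reference, M06-2X/def2-TZVP//B3LYP-D3(BJ)/def2-SVP gives a barrier, counted from the reactant at its lowest located minimum, that is 2.3 kcal/mol higher, in electronic energy in the gas phase.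

The remaining level, ωB97X-D/def2-TZVP, shares that basis set and brings in another functional. Its single point gives a barrier of 29.6 kcal/mol at ωB97X-D/def2-TZVP//B3LYP-D3(BJ)/def2-SVP in the gas phase, in electronic energy, above the reactant at its lowest located minimum. The row closes with a reaction energy of 3.7 kcal/mol at ωB97X-D/def2-TZVP//B3LYP-D3(BJ)/def2-SVP in the gas phase, in electronic energy, between the reactant and the product, each at its lowest located minimum. With B3LYP-D3(BJ)/def2-SVP as the reference, ωB97X-D/def2-TZVP//B3LYP-D3(BJ)/def2-SVP gives a barrier, counted from the reactant at its lowest located minimum, that is 2.2 kcal/mol higher, in electronic energy in the gas phase.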